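Four dienes meet one chlorinated quinone in this case, and the drawn structures already fix where the variation sits. The fluoro member stands for the set: `F/[CH:4]=[CH:5]/[CH:7]=[CH2:8].O=C1C=C(Cl)C(=O)[CH:6]=[CH:3]1>>O=C1C=C(Cl)C(=O)[C@@H:6]2[CH2:8][CH:7]=[CH:5][C@@H:4](F)[C@H:3]12`. The quinone `O=C1[CH:3]=[CH:6]C(=O)C(Cl)=C1` carries hydrogen on both of its reacting carbons, C3 and C6, and each of these is bonded to a ring carbonyl carbon. The chlorine lies on the other double bond of the six-membered ring, on the carbon next to the carbonyl carbon that is bonded to C6, and it stands on neither reacting atom. On the diene side, C8 is a methylene end with no group, and the inner carbons C5 and C7 carry hydrogen only. C4, the opposite terminus, bears the group that varies: fluoro in `C=C/C=C/F`, methoxy in `C=C/C=C/OC`, bromo in `C=C/C=C/Br` and methyl in `C=C/C=C/C`.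

In every member the same bonds change as drawn. Two bonds form, C8-C6 and C4-C3, and the reacting atoms make up a ring of six atoms at the transition state. Of the drawn double bonds, C8-C7 drops to a single bond, C5-C4 drops to a single bond and C6-C3 drops to a single bond, while C7-C5 rises to a double bond. In each product C4 still bears its group, and a second six-membered ring is fused to the quinone ring at C6 and C3.

As drawn, the four groups fall into two pairs. In the fluoro and bromo members a halogen is bonded directly to C4. In the methoxy member an oxygen is bonded to C4, with a methyl carbon beyond it, and in the methyl member a carbon is bonded to C4. The question for this discussion is how far one group on C4 alters the height of the barrier, and what else changes along with it.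

From these structures one would expect the barrier to depend mainly on how far the group on C4 would raise the electron density of the diene. The forecaster reasoned that the quinone would be a strongly electron-poor partner. The forecaster reasoned that the oxygen lone pair of the methoxy group would donate strongly, and that this member would have the lowest barrier. The forecaster thought that the methyl group would donate more weakly, and that this member would come second. The forecaster argued that bromine would withdraw only moderately, and that its barrier would stand next above the methyl case. The forecaster judged that fluorine would pull electron density out of the diene strongly, and that the fluoro member would have the highest barrier.

Read every energy as electronic energy at ωB97M-V/def2-TZVP on geometries from B3LYP-D3(BJ)/def2-SVP in the gas phase unless the sentence names something else, and every barrier as measured from the separated molecules. Each member's transition state is the exo one; the endo paths are not compared here. Turning to the computed barriers, the blind forecast that the barriers would rise in the order the methoxy member, the methyl member, the bromo member and the fluoro member holds as far as the calculation tells them apart: in rising order of the barrier in electronic energy above the separated molecules at ωB97M-V/def2-TZVP//B3LYP-D3(BJ)/def2-SVP in the gas phase: the methyl member, 14.2 kcal/mol, and the methoxy member, 14.7 kcal/mol, about the same; the fluoro member, 16.7 kcal/mol, and the bromo member, 17.3 kcal/mol, about the same. The whole series covers a range of 3.1 kcal/mol between the lowest and the highest value of the barrier in electronic energy above the separated molecules at ωB97M-V/def2-TZVP//B3LYP-D3(BJ)/def2-SVP in the gas phase in the series.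

Computed for the whole step from reactants to products, the members stand in rising order of the reaction energy in electronic energy between the separate, relaxed molecules of the two sides at ωB97M-V/def2-TZVP//B3LYP-D3(BJ)/def2-SVP in the gas phase: the bromo member, -46.5 kcal/mol, and the fluoro member, -45.6 kcal/mol, about the same; the methyl member, -43.9 kcal/mol; the methoxy member, -40.1 kcal/mol. Does the reaction energy go along with the barrier here?

Among the four members, in every pair that differs in both, the lower barrier in electronic energy above the separated molecules at ωB97M-V/def2-TZVP//B3LYP-D3(BJ)/def2-SVP in the gas phase goes with the higher reaction energy between the separate, relaxed molecules of the two sides.

The C4-C3 distance at the transition state is the next quantity. For the two halogens the optimised saddle points show C4-C3 measuring 2.29 Å at the transition state of the fluoro member and C4-C3 measuring 2.34 Å at the transition state of the bromo member. The members with oxygen or carbon on C4 show C4-C3 measuring 2.41 Å at the transition state of the methoxy member and C4-C3 measuring 2.38 Å at the transition state of the methyl member. And how does that distance stand beside the barrier?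

Among the four members, in every pair that differs in both, the lower barrier in electronic energy above the separated molecules at ωB97M-V/def2-TZVP//B3LYP-D3(BJ)/def2-SVP in the gas phase goes with the longer C4-C3 distance at the transition state.

By bond order is meant the Wiberg bond order in the IAO basis, at B3LYP-D3(BJ)/def2-SVP. How far has each forming bond come at the transition state? The transition state is early in all four members. Start with the member that carries oxygen on C4. C8-C6 has covered 46% of the way to its product bond order at the transition state of the methoxy member, and C4-C3 has covered 27% of the way to its product bond order. At the transition state of the methoxy member, C4-C3 is less advanced than C8-C6. The fluoro group sits on the same carbon. C8-C6 has covered 36% of the way to its product bond order at the transition state of the fluoro member, and C4-C3 has covered 32% of the way to its product bond order. C8-C6 and C4-C3 are about equally far along at the transition state of the fluoro member. The bromo and methyl groups complete the set. C8-C6 has covered 40% of the way to its product bond order at the transition state of the bromo member, and C4-C3 has covered 32% of the way to its product bond order. C8-C6 has covered 43% of the way to its product bond order at the transition state of the methyl member, and C4-C3 has covered 31% of the way to its product bond order.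

One figure for how evenly the two forming bonds change is the synchronicity. The halogen members have a synchronicity of 0.94 at the transition state of the fluoro member and a synchronicity of 0.88 at the transition state of the bromo member. The other two members have a synchronicity of 0.75 at the transition state of the methoxy member and a synchronicity of 0.83 at the transition state of the methyl member. Does the progress of C8-C6 go along with the barrier?

Among the four members, in every pair that differs in both, the lower barrier in electronic energy above the separated molecules at ωB97M-V/def2-TZVP//B3LYP-D3(BJ)/def2-SVP in the gas phase goes with the larger share of its change in bond order that C8-C6 has made at the transition state; in one further pair the barrier differs though that share does not.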